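How high is the barrier when the acetyl group swings around on its nitrogen? Start with the drawing, then work through the motion.

`n1c[n:7][c:1](c(-c2ccccc2)c1N1CCC[C@H](C1)NC(c1cc(C(F)(F)F)ccc1)=O)[NH:2][C:5](=[O:4])[CH3:3]`

A neural network potential named OrbMol v2 supplied energies and coordinates. My notes on the drawing begin at the pyrimidine ring. C1 of that ring carries the acetamide nitrogen N2, and its ring neighbours are N7 on one side and the carbon bearing a phenyl group on the other. The next ring carbon past the phenyl holds a piperidine through the piperidine nitrogen. Further out, a stereocentre on the piperidine carries a benzamide nitrogen, and the benzoyl ring bears a trifluoromethyl group. All of that is scenery for the moving part.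

What happens here is a rotation about the bond from carbon to nitrogen in an N-aryl amide. The axis is C5-N2. On the carbon end sit O4 and the methyl carbon C3, and on the nitrogen end sit H2 and the aromatic C1, with the phenyl group and N7 flanking C1.

The drawing leaves a few questions open. Which group faces O4 at each end? Does the axis stretch at the top? Does N2 stay flat there? Does the pyrimidine ring hold still about N2-C1? And where does the end form sit against the start?

Take the faces first. In the form it leaves H2 stands on the side of O4, and in the form it reaches C1 does. The dihedral angle O4-C5-N2-H2 passes from about 0° through 85° at the saddle to about 160°. The torsion O4-C5-N2-C1 reads -60° at the saddle, against about 180° in the form it leaves and about 0° in the form it reaches. At the transition state H2 and C1 straddle the carbonyl plane and lean toward O4.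

Now the bonds around the axis. C5-N2 passes from 1.40 Å in the form it leaves to 1.46 Å at the saddle point and to 1.40 Å in the form it reaches. C5-O4 is 1.21 Å in the form it leaves, 1.19 Å at the saddle and 1.20 Å in the form it reaches. In the form it leaves C5-C3 is 1.50 Å, at the saddle point 1.50 Å, in the form it reaches 1.51 Å.

On to the nitrogen and its aromatic neighbour. The angle sum at N2 is 360° in the form it leaves, about 350° in the transition structure and 358° in the form it reaches. N2-C1 turns as well on the way. The tilt about N2-C1, counted from flat, reads about 30° at the saddle, against about 5° in the form it leaves and about 30° in the form it reaches.

Last come the energies. Barriers count from the first minimum, as gas-phase electronic energy, unless noted. The swing costs a barrier of 11.8 kcal/mol in electronic energy. The path was traced from one starting conformer. The end lies 5.5 kcal/mol above the start in electronic energy. From the end form, the path back crosses a return barrier of 6.3 kcal/mol in electronic energy. OrbMol v2 imitates ωB97M-V in def2-TZVPD. Adding the thermal terms gives a free energy barrier of 10.9 kcal/mol at 298 K and one atmosphere (Grimme's treatment of low modes). In free energy at 298 K, end minus start is 4.3 kcal/mol. Only one of the two ways over the top was calculated.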